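The bonds that have to be made in `C/[N:9]=[N+:2](\C)[N-:8]c1cc(F)cc(F)c1.Br[C:6]#[CH:4]>>C[N:9]1[N:2](C)[N:8](c2cc(F)cc(F)c2)[CH:4]=[C:6]1Br` are N9-C6 and N8-C4. The step drawn here, read from left to right, is a 1,3-dipolar cycloaddition of an azimine to an alkyne. The left side holds two molecules. One of them, `C/[N:9]=[N+:2](\C)[N-:8]c1cc(F)cc(F)c1`, is an open chain of three nitrogen atoms, N9, N2 and N8. N9 carries a methyl group and is drawn with a double bond to N2. N2 carries the other methyl group and the formal positive charge. N8 is joined to N2 by a single bond, carries the formal negative charge and bears a phenyl ring with two fluorine atoms, both meta to the ring carbon bonded to N8. The other molecule, `Br[C:6]#[CH:4]`, is an alkyne with a triple bond between C6 and C4, bromine on C6 and hydrogen on C4. The right side holds one molecule, `C[N:9]1[N:2](C)[N:8](c2cc(F)cc(F)c2)[CH:4]=[C:6]1Br`, a five-membered ring of three nitrogen atoms and two carbon atoms, with no formal charges. Read round the ring, the atoms run N9, N2, N8, C4, C6. The new bond N9-C6 joins the methyl-bearing end of the nitrogen chain to the bromine-bearing carbon. The new bond N8-C4 joins the aryl-bearing end of the chain to the hydrogen-bearing carbon. Of the bonds drawn on the left, none is gone on the right. N9-N2 drops to a single bond. C6-C4 drops to a double bond, the sole double bond of the ring. The geometries come from B3LYP-D3(BJ)/def2-SVP and stay the same at both levels; by reaction energy is meant the difference between the separate, relaxed molecules of the two sides; electronic energies in the gas phase are used throughout. From M06-2X/def2-TZVP to ωB97M-V/def2-TZVP this step's reaction energy goes from -58.7 kcal/mol to -62.3 kcal/mol, a shift of -3.6 kcal/mol. Within the class, over 413 counted steps, the median shift is -2.8 kcal/mol, with eight of ten between -3.7 kcal/mol and -1.8 kcal/mol; among those counted, this step lies inside that span. For a further step of this class, its reaction energy at M06-2X/def2-TZVP less 2.8 kcal/mol stands for the one at ωB97M-V/def2-TZVP, give or take 1.0 kcal/mol (how far the span above reaches from its median); what the margin covers is the shift's spread among the counted steps, not the error of either level. Worked on this step, -58.7 kcal/mol less 2.8 kcal/mol makes -61.5 kcal/mol; the value computed at ωB97M-V/def2-TZVP is -62.3 kcal/mol; 0.8 kcal/mol apart, inside the margin.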